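`CO[B:4](OC)[CH2:7][CH:1]=[CH2:2].FC(F)[CH:9]=[O:6]`

I start with what is drawn. B4 carries two methoxy groups and the allyl chain, bound through C7. C1 and C2 make the terminal double bond of that chain. C9 is the aldehyde carbon, with O6 on it and a difluoromethyl group as its substituent.

The reaction is `CO[B:4](OC)[CH2:7][CH:1]=[CH2:2].FC(F)[CH:9]=[O:6]>>CO[B:4](OC)[O:6][C@@H:9](C(F)F)[CH2:2][CH:1]=[CH2:7]`.

The step drawn here, read from left to right, is an allylboration of an aldehyde.

I read the changes off the two sides. C2-C9 forms. B4-O6 forms. C7-B4 breaks. C1-C7 rises to a double bond. C2-C1 drops to a single bond, and O6-C9 drops to a single bond. B4, O6, C9, C2, C1 and C7 make the ring of six atoms at the transition state, a chair.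

How high should the climb be? The forecaster reasoned that the two methoxy groups would donate into the empty boron orbital. It thought that this would make boron a milder Lewis acid and raise the barrier. The forecaster argued that the difluoromethyl group would withdraw electron density from C9 and make that carbon a stronger electrophile. It expected O6 to be a weaker donor to boron as well. The forecaster judged that bond formation at carbon would dominate the transition state, and it concluded that the net barrier should lie below that of a plain alkyl aldehyde.

And the energy of the whole change? The forecaster reasoned that a weak boron-carbon bond and a carbonyl pi bond would be exchanged for a very strong boron-oxygen bond and a new carbon-carbon bond. It expected the step to be strongly downhill, and it thought the destabilized aldehyde would favour the product further.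

I go to the calculation now. The level is ωB97M-V/def2-TZVP//B3LYP-D3(BJ)/def2-SVP in the gas phase and the energies are given in electronic energy, unless something else is named; a barrier is counted from the separated molecules.

The saddle point has a barrier in electronic energy above the separated molecules at ωB97M-V/def2-TZVP//B3LYP-D3(BJ)/def2-SVP in the gas phase that comes to 3.5 kcal/mol. On this height, the blind forecast of 11.0 kcal/mol for the barrier in electronic energy above the separated molecules at ωB97M-V/def2-TZVP//B3LYP-D3(BJ)/def2-SVP in the gas phase was 7.5 kcal/mol too high.

I walk through the kinds of energy, one at a time. Next comes a barrier in electronic energy with zero-point energy above the separated molecules at ωB97M-V/def2-TZVP//B3LYP-D3(BJ)/def2-SVP in the gas phase that comes to 5.0 kcal/mol. Then I take a barrier in enthalpy above the separated molecules at ωB97M-V/def2-TZVP//B3LYP-D3(BJ)/def2-SVP in the gas phase that comes to 4.0 kcal/mol.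

The activation quantity I need next is the gap between the saddle point and the starting state that enters the rate of the step.

The step has a barrier in free energy (harmonic, 1 atm) above the separated molecules at ωB97M-V/def2-TZVP//B3LYP-D3(BJ)/def2-SVP in the gas phase that comes to 20.4 kcal/mol. The low modes are my next choice, and here I get a barrier in free energy (low modes after Grimme, 1 atm) above the separated molecules at ωB97M-V/def2-TZVP//B3LYP-D3(BJ)/def2-SVP in the gas phase that comes to 19.8 kcal/mol. The standard state is my final choice. For the harmonic treatment I write a barrier in free energy (harmonic, 1 M) above the separated molecules at ωB97M-V/def2-TZVP//B3LYP-D3(BJ)/def2-SVP in the gas phase that comes to 18.5 kcal/mol. For the low modes I write a barrier in free energy (low modes after Grimme, 1 M) above the separated molecules at ωB97M-V/def2-TZVP//B3LYP-D3(BJ)/def2-SVP in the gas phase that comes to 17.9 kcal/mol.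

Now the zero of the count. I move it. There I find a barrier in electronic energy above the complex of the two partners at ωB97M-V/def2-TZVP//B3LYP-D3(BJ)/def2-SVP in the gas phase that comes to 10.4 kcal/mol. On the same zero I also find a barrier in free energy (low modes after Grimme, 1 M) above the complex of the two partners at ωB97M-V/def2-TZVP//B3LYP-D3(BJ)/def2-SVP in the gas phase that comes to 12.8 kcal/mol. Counted from the complex of the two partners the barrier in electronic energy at B3LYP-D3(BJ)/def2-SVP in the gas phase is 9.6 kcal/mol higher than counted from the separated molecules. Keep basis-set superposition in mind: with a double-zeta basis, partners that sit close use each other's basis functions, so the complex and the saddle point both come out a few kcal/mol too low relative to the separated molecules.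

Where does the step lead? The path ends with a reaction energy in electronic energy between the minima at the two ends of the path at ωB97M-V/def2-TZVP//B3LYP-D3(BJ)/def2-SVP in the gas phase that comes to -44.9 kcal/mol. The geometry method gives a reaction energy in electronic energy between the minima at the two ends of the path at B3LYP-D3(BJ)/def2-SVP in the gas phase that comes to -44.7 kcal/mol. The two sides show a reaction energy in electronic energy between the separate, relaxed molecules of the two sides at ωB97M-V/def2-TZVP//B3LYP-D3(BJ)/def2-SVP in the gas phase that comes to -51.8 kcal/mol. The blind forecast of -30.0 kcal/mol for the reaction energy in electronic energy between the separate, relaxed molecules of the two sides at ωB97M-V/def2-TZVP//B3LYP-D3(BJ)/def2-SVP in the gas phase was 21.8 kcal/mol too high.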